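A: The forecaster's first thought on seeing `[CH2:3]=[CH:1]C(=O)N1[C@H](COc2ccccc2OC)SCC1.[CH:8]1[CH:7]=[CH:9]C[CH:6]=1.c1ccc(cc1)Nc1c(c(c1Nc1ccccc1)=O)=O>>c1(ccccc1OC[C@H]1N(C(=O)[C@@H:1]2[C@@H:9]3C[C@@H:6]([CH:8]=[CH:7]3)[CH2:3]2)CCS1)OC.c1cc(Nc2c(c(c2Nc2ccccc2)=O)=O)ccc1` was that the diphenylsquaramide should take no covalent part.

B: What does the drawing itself show?

A: The drawing shows a Diels-Alder reaction of an unsaturated carbonyl compound with a squaramide beside it. C3 and C1 are the alkene carbons of the substrate, and C6 and C9 are the diene ends of the cyclopentadiene. The new bonds are C3-C6 and C1-C9. C3-C1 becomes single, C6-C8 falls to a single bond and C7-C9 turns into a single bond. C8-C7 becomes a double bond. The diphenylsquaramide is drawn unchanged on both sides.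

B: What job did the forecaster give the diphenylsquaramide?

A: The forecaster reasoned that its two nitrogen-hydrogen groups should bind the amide carbonyl oxygen and draw electron density out of the alkene.

B: And how did that feed into a barrier?

A: The forecaster argued that the amide should be a weaker acceptor than an ester because nitrogen donates into the carbonyl. It thought that the binding would be strong and would partly offset this weakness. The forecaster judged the cyclopentadiene to be pre-organised and reactive. From all that it guessed a barrier.

B: What did it expect of the new bonds?

A: The forecaster expected C3-C6 to be clearly the shorter of them. It reasoned that C3 as the electrophilic beta position should carry the largest acceptor orbital coefficient. The forecaster expected C1 to stay further out because the developing negative charge would be held in the enolate-like amide unit. It thought that the binding of the diphenylsquaramide would widen the difference.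

B: Now the calculation. What are its terms?

A: Gas-phase electronic energy is meant, counted from the reactant-side minimum; at the reactant end the molecules lie together as a single complex. A neural network potential named OrbMol v2 produced both energies and geometries. The potential aims to copy ωB97M-V/def2-TZVPD. Geometries and energies both include a correction from a small network trained on related steps at the potential's target DFT level.

B: How high is the step?

A: The computation shows a 17.5 kcal/mol barrier. The blind forecast of 13.0 kcal/mol for the barrier lies 4.5 kcal/mol under the calculated value. A single conformer and arrangement of the partners was followed, and a lower one is not ruled out.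

B: And the product side?

A: Next comes a -22.5 kcal/mol reaction energy, from the first minimum to the last, where the products stay together as one complex.

B: What about the bonds themselves?

A: Wiberg bond orders come from GFN2-xTB. The saddle point shows C3-C6 with a bond order of 0.42 at the transition state and C1-C9 with a bond order of 0.23. The alkene bond of the substrate stands with C3-C1 with a bond order of 1.47. In the ring of the cyclopentadiene sit C6-C8 with a bond order of 1.41, C8-C7 with a bond order of 1.40 and C7-C9 with a bond order of 1.51.

B: And the distances?

A: The product has C3-C6 of length 1.56 Å in the path's last minimum and C1-C9 measuring 1.58 Å at the product end of the path. The optimised saddle point shows C3-C6 of length 2.05 Å. The forecast of 2.07 Å for C3-C6 is 0.02 Å longer than the calculated value.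

B: The other new bond?

A: Here the structure has C1-C9 of length 2.40 Å at the saddle. The forecast of 2.55 Å for C1-C9 is 0.15 Å longer than the calculated value. Not drawn is a hydrogen bond at all three points, from a hydrogen on nitrogen of the diphenylsquaramide to a carbonyl oxygen (two bonds from C1). A hydrogen bond that is not drawn joins another hydrogen on nitrogen of the diphenylsquaramide to a carbonyl oxygen (two bonds from C1) at all three points. The carbonyl group on the alkene lies away from the diene (exo), and the other approach is not told here.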